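The question is which bonds change in the step below and what barrier the calculation gives for it. In `COC(=O)[C:9]1=[CH:3][C@H:5]2[C@H](C)[C@@H](OC)[C@@H:4]1[O:1][C:8]2=O>>COC(=O)[C:9]1=[CH:4][C@H](OC)[C@@H](C)[CH:5]=[CH:3]1.O=[C:8]=[O:1]`, the carbonyl carbon C8 bears the oxygen O1 and is joined to C5, a ring-junction carbon with one hydrogen, while O1 links C8 to C4, the other ring-junction carbon, which also has one hydrogen. These two atoms form a lactone bridge across a six-membered carbocycle. From C4 the carbocycle runs through C9, which carries the methyl ester group, to C3, which carries one hydrogen, then through C5, a carbon bearing a methyl group and a carbon bearing a methoxy group, back to C4. As drawn, from left to right, this step is a retro-Diels-Alder loss of carbon dioxide from the bicyclic adduct of a 2-pyrone and an alkene. Two bonds break: C5-C8 and C4-O1. These are the two bonds that tie the bridge to the carbocycle. C8 and O1 leave as one molecule, `O=[C:8]=[O:1]`, in which O1-C8 rises to a double bond beside the carbonyl group that C8 already has. In the carbocycle, C5-C3 rises to a double bond and C9-C4 rises to a double bond, while C3-C9 drops to a single bond. The product `COC(=O)[C:9]1=[CH:4][C@H](OC)[C@@H](C)[CH:5]=[CH:3]1` is a cyclohexadiene, and the four atoms of its diene are C4, C9, C3 and C5. Among these, C9 is the one carbon with a group other than hydrogen, the ester group; C3, C4 and C5 each carry one hydrogen. All barriers rest on electronic energies from B3LYP-D3(BJ)/def2-SVP; the structures are the gas-phase ones throughout, and a solvent model is laid on them in single-point calculations; as its zero a barrier has the reactant at its lowest located minimum. For this step a barrier of 34.1 kcal/mol in the gas phase stands beside one of 33.0 kcal/mol in a conductor-like polarizable continuum model of acetonitrile; that makes a shift of -1.1 kcal/mol. With 400 steps of this class counted, the median of the shifts is -1.8 kcal/mol, and -2.4 kcal/mol to -0.8 kcal/mol is the span of eight in ten; this step belongs to those counted and lies within that span. As for a further step of this class, the class's rule gives that step's barrier in the conductor-like model of acetonitrile as the one in the gas phase less 1.8 kcal/mol, the margin being 1.0 kcal/mol, the farthest that the span runs from its median; what the margin covers is the shift's spread among the counted steps, not a model's error; more than half of the median shift is margin here (1.0 kcal/mol of 1.8 kcal/mol): the direction carries to a further step, the size much less so. On the present step 34.1 kcal/mol less 1.8 kcal/mol comes out at 32.3 kcal/mol, beside 33.0 kcal/mol computed in the conductor-like model of acetonitrile; the gap, 0.7 kcal/mol, lies inside the margin; had nothing been taken off, 1.1 kcal/mol would lie between the two.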